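At the reactant end of the path, before any bond has started to change, there are two molecules: `C=C/[CH:9]=[N+:8](\C)[CH2-:7]` and `C[C:5]#[C:2]C=O`. One of them is built around three atoms, C9, N8 and C7. C9 is double-bonded to N8 and carries a vinyl group. N8 bears a methyl group and the formal positive charge. C7 is a methylene end with the formal negative charge. The other molecule has a triple bond between C5 and C2. C5 carries a methyl group, and C2 carries an aldehyde group. The whole step, with its reacting atoms labelled, reads `C=C/[CH:9]=[N+:8](\C)[CH2-:7].C[C:5]#[C:2]C=O>>C=C[C@H:9]1[N:8](C)[CH2:7][C:5](C)=[C:2]1C=O`.

The step drawn here, read from left to right, is a 1,3-dipolar cycloaddition of an azomethine ylide to an alkyne.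

The drawing settles what must happen to the bonds. Two bonds form, C9-C2 and C7-C5. C9-N8 drops to a single bond, and C2-C5 drops to a double bond. The product `C=C[C@@H:9]1[C:2](C=O)=[C:5](C)[CH2:7][N:8]1C` holds a five-membered ring with one nitrogen in it. That nitrogen keeps its methyl group, the vinyl group stands on the ring carbon C9, and the aldehyde group and the methyl group stay on C2 and C5. The product carries no formal charge.

For what comes now, barriers are counted from the complex of the two partners; unless something else is named they are given in electronic energy, in the gas phase, at B3LYP-D3(BJ)/def2-SVP. The charges are IAO charges and the bond orders are of Wiberg's kind, in the IAO basis. How high is the climb from the complex to the transition state? The calculation finds a barrier in electronic energy above the complex of the two partners at B3LYP-D3(BJ)/def2-SVP in the gas phase that comes to 1.5 kcal/mol. Beside it stands a barrier in electronic energy above the complex of the two partners at ωB97M-V/def2-TZVP//B3LYP-D3(BJ)/def2-SVP in the gas phase that comes to 2.7 kcal/mol.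

Where on the path does the transition state lie? The transition state lies at 9% of the stretch of the path in which the bonds change. Judged by how far the bond changes have come at the transition state, 13% on average (under 40% early, over 60% late), the transition state is early; the per cent of the stretch says where it lies on the way, which is another measure. As for the course of the whole step, the path runs in two stages through a single transition state, with no minimum between them.

Do C7-C5 and C9-C2 form together, or one and then the other? Along the path C9-C2 lags behind C7-C5. In figures, C7-C5 reaches half of its change at 22% of the stretch of the path in which the bonds change, while C9-C2 reaches half of its change at 68% of that stretch.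

The atoms to watch now are C7 and C5, the methylene end and the alkyne carbon with the methyl group. In the calculation, at 25% of the stretch of the path in which the bonds change the electronic energy at B3LYP-D3(BJ)/def2-SVP in the gas phase is 3.4 kcal/mol below the complex of the two partners, with C9-C2 at 2.86 Å (bond order 0.15), C7-C5 at 1.91 Å (0.62).

C9 and C2 are the atoms to watch then, the carbon with the vinyl group and the carbon with the aldehyde group. On the computed path, at 99% of that stretch the energy is -47.6 kcal/mol, with C9-C2 at 1.57 Å (bond order 0.92), C7-C5 at 1.53 Å (0.98).

The point at 99% of that stretch is not the path's end: its energy stands 21.2 kcal/mol above the minimum at the product end of the path. For the whole step the calculation gives a -68.8 kcal/mol reaction energy in electronic energy between the minima at the two ends of the path at B3LYP-D3(BJ)/def2-SVP in the gas phase.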